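Which bonds have to be made and broken in `COc1ccc[c:7]([N:8]=[N+:2]=[N-:4])[n:5]1>>COc1ccc[c:7]2[n:8][n:2][n:4][n:5]12`? N5-N4 has to form, between the ring nitrogen N5 and the terminal nitrogen N4 of the azide group; as drawn, no bond breaks. N5 is bonded to C7, and C7 carries the azide chain through N8, so the new bond closes a ring of five atoms: C7, N8, N2, N4 and N5. C7-N8, drawn single on the left, gains double-bond character. As drawn, from left to right, this step is an azide-tetrazole ring closure.

What has to be known next? The height of the barrier, and the energy between the two ends of the step. A sceptic asks at once where such numbers come from. The saddle point and the minima on both sides were optimised at B3LYP-D3(BJ)/def2-SVP, and every other level here is a single point on those geometries. How far does each number differ from level to level?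

What follows is electronic energy at B3LYP-D3(BJ)/def2-SVP in the gas phase, with each barrier counted from the reactant at its lowest located minimum, wherever nothing else is named. For the closure of N5-N4 the calculation gives a barrier of 23.6 kcal/mol in electronic energy above the reactant at its lowest located minimum at B3LYP-D3(BJ)/def2-SVP in the gas phase. Between the two ends of the step stands a reaction energy that comes to 9.6 kcal/mol in electronic energy between the reactant and the product, each at its lowest located minimum at B3LYP-D3(BJ)/def2-SVP in the gas phase.

What becomes of these numbers if only the basis set is exchanged? Single points at B3LYP-D3(BJ)/6-31G(d) yield a barrier of 20.3 kcal/mol in electronic energy above the reactant at its lowest located minimum at B3LYP-D3(BJ)/6-31G(d)//B3LYP-D3(BJ)/def2-SVP in the gas phase. From B3LYP-D3(BJ)/def2-SVP to B3LYP-D3(BJ)/6-31G(d)//B3LYP-D3(BJ)/def2-SVP the barrier, counted from the reactant at its lowest located minimum, falls by 3.3 kcal/mol; both barriers are in electronic energy in the gas phase. The two ends of the step now stand at a reaction energy that comes to 6.0 kcal/mol in electronic energy between the reactant and the product, each at its lowest located minimum at B3LYP-D3(BJ)/6-31G(d)//B3LYP-D3(BJ)/def2-SVP in the gas phase.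

And if functional and basis set are both exchanged? The single points at M06-2X/def2-TZVP bring a barrier of 25.9 kcal/mol in electronic energy above the reactant at its lowest located minimum at M06-2X/def2-TZVP//B3LYP-D3(BJ)/def2-SVP in the gas phase. For the two ends of the step they bring a reaction energy that comes to 5.9 kcal/mol in electronic energy between the reactant and the product, each at its lowest located minimum at M06-2X/def2-TZVP//B3LYP-D3(BJ)/def2-SVP in the gas phase. What, then, is the shift in the barrier? From B3LYP-D3(BJ)/def2-SVP to M06-2X/def2-TZVP//B3LYP-D3(BJ)/def2-SVP the barrier, counted from the reactant at its lowest located minimum, rises by 2.3 kcal/mol; both barriers are in electronic energy in the gas phase.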